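Two molecules meet here. The diene `C[Si](C)(C)/[CH:9]=[CH:7]/[CH:5]=[CH2:4]` carries a trimethylsilyl group on C9, one of its two ends, and its other end, C4, is a bare methylene end. C7 and C5 stand between these ends, each with one hydrogen. The alkyne `N#C[C:2]#[CH:8]` carries a cyano group on C2, and its other carbon, C8, bears a hydrogen.

Which ends can meet? Each end of the diene can bond to either alkyne carbon, and each of the two pairings closes a six-membered ring. The ortho pairing is `C[Si](C)(C)/[CH:9]=[CH:7]/[CH:5]=[CH2:4].N#C[C:2]#[CH:8]>>C[Si](C)(C)[C@@H:9]1[CH:7]=[CH:5][CH2:4][CH:8]=[C:2]1C#N`, in which C4-C8 and C9-C2 form. The ring carbons bearing the silyl and cyano groups are then bonded to each other. The meta pairing is `C[Si](C)(C)/[CH:9]=[CH:7]/[CH:5]=[CH2:4].N#C[C:2]#[CH:8]>>C[Si](C)(C)[C@H:9]1[CH:7]=[CH:5][CH2:4][C:2](C#N)=[CH:8]1`, in which C4-C2 and C9-C8 form. The ring carbons bearing the two groups are then separated by C8. On both paths C5-C7 rises to a double bond, while C4-C5 and C7-C9 each drop to a single bond and C2-C8 drops from a triple to a double bond.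

Which pairing should have the lower barrier? The forecaster reasoned that the silyl group would enlarge the orbital coefficient at C4. It reasoned that the cyano group would leave the largest empty-orbital coefficient on C8. The forecaster thought that C4 and C8 would be the matched pair for the first contact, and that the meta pairing would lose this matching. The forecaster expected that the ortho path would have the lower barrier.

Unless something else is named, barriers are counted from the separated molecules and given in electronic energy, in the gas phase, at ωB97M-V/def2-TZVP//B3LYP-D3(BJ)/def2-SVP. The blind forecast that the ortho path would have the lower barrier does not hold: the barrier in electronic energy above the separated molecules at ωB97M-V/def2-TZVP//B3LYP-D3(BJ)/def2-SVP in the gas phase on the ortho path, 19.4 kcal/mol, and that on the meta path, 19.7 kcal/mol, are about the same.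

How far apart do the two paths stand? The barrier in electronic energy above the separated molecules at ωB97M-V/def2-TZVP//B3LYP-D3(BJ)/def2-SVP in the gas phase of the meta path and that of the ortho path lie 0.3 kcal/mol apart, which counts as about the same. The ortho path and the meta path lie too close to name a winner.

How far have the new bonds come at each saddle point? At the transition state the reacting atoms form a ring of six atoms on both paths. Charges are IAO charges and bond orders are Wiberg bond orders in the IAO basis, at B3LYP-D3(BJ)/def2-SVP. For the ortho pairing, the calculation has this: C4-C8 stands at 39% of its change in bond order at the ortho transition state, and C9-C2 stands at 17% of its change in bond order. C4-C8 is further along than C9-C2 at the ortho transition state. Turning to the meta pairing, C4-C2 stands at 22% of its change in bond order at the meta transition state, and C9-C8 stands at 33% of its change in bond order. The transition state is early in both paths.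

What do the charges add? The diene ends come first: the two paths are about the same in the charge on C4 and the charge on C9, all at the transition state. For the alkyne carbons, the computed structures have C8 with a charge of -0.13 e at the ortho transition state and C2 with a charge of -0.09 e. The same two carbons on the other path appear as C8 with a charge of -0.14 e at the meta transition state and C2 with a charge of -0.08 e.

What of the two products, each a ring with the silyl and cyano groups in its own placing? Here the reaction energy in electronic energy between the separate, relaxed molecules of the two sides at ωB97M-V/def2-TZVP//B3LYP-D3(BJ)/def2-SVP in the gas phase on the ortho path, -69.0 kcal/mol, and that on the meta path, -69.4 kcal/mol, are about the same.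

One further reading remains, the barrier at the level of the geometries: the barrier in electronic energy above the separated molecules at B3LYP-D3(BJ)/def2-SVP in the gas phase on the ortho path, 11.2 kcal/mol, is lower than that on the meta path, 13.6 kcal/mol.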